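`CN(C)c1ccc([C@@H:8]2[CH:9]=[CH:5][CH2:2]2)cc1>>CN(C)c1ccc(/[CH:8]=[CH:9]/[CH:5]=[CH2:2])cc1`

`c1ccc(C[C@H:8]2[CH:9]=[CH:5][CH2:2]2)cc1>>c1ccc(C/[CH:8]=[CH:9]/[CH:5]=[CH2:2])cc1`

One class holds both reactions shown: taken from left to right as drawn, either one is an electrocyclic ring opening of a cyclobutene.

One swap separates the two: the group on C8. The 4-(dimethylamino)phenyl member carries a 4-(dimethylamino)phenyl group there, the benzyl member a benzyl group. Left-hand side of each reaction: a four-membered carbon ring made of C8, C9, C5 and C2, with C9-C5 as its double bond, C2 as a ring methylene, and C8 as a stereocentre bearing the group and one hydrogen. Right-hand side of each: an open-chain diene on those four carbons, with C2 as its methylene end. The bond changes are the same for both members. C8-C2 breaks, so the ring is gone. C8-C9 rises to a double bond, drawn trans. C5-C2 rises to a double bond as well, and C9-C5 drops to a single bond. C8 is no stereocentre on the right.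

On both sides the group stands on C8, an atom whose bonds change. In the 4-(dimethylamino)phenyl member a ring carbon of the arene is bonded straight to C8, and the dimethylamino group stands further off, at the para position of that ring. In the benzyl member a methylene carbon is bonded to C8, and the phenyl ring stands further off, on that methylene.

The reaction energies compared are electronic ones, for the gas phase; two reaction energies within 1.0 kcal/mol of each other are too close to call; otherwise the more negative one is named as the lower; reactants and products keep the structures optimised at B3LYP-D3(BJ)/def2-SVP, at whichever level their energy is computed; one definition serves both members: right-hand side less left-hand side, taken between the reactant and the product, each at its lowest located minimum.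

At B3LYP-D3(BJ)/def2-SVP the reaction energy of the 4-(dimethylamino)phenyl member is -18.4 kcal/mol and that of the benzyl member -12.9 kcal/mol; the 4-(dimethylamino)phenyl member's reaction energy is the lower of the two, by 5.5 kcal/mol.

At ωB97M-V/def2-TZVP the 4-(dimethylamino)phenyl member shows a reaction energy of -12.8 kcal/mol, the benzyl member one of -9.8 kcal/mol; the difference comes to 3.0 kcal/mol, and the lower value belongs to the 4-(dimethylamino)phenyl member.

The benzyl member's reaction energy less the 4-(dimethylamino)phenyl member's equals the energy of an exchange on paper, in which the benzyl member's reaction runs forwards and the 4-(dimethylamino)phenyl member's backwards.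

The shifts from B3LYP-D3(BJ)/def2-SVP to ωB97M-V/def2-TZVP are +5.6 kcal/mol (the 4-(dimethylamino)phenyl member) and +3.1 kcal/mol (the benzyl member); the difference reads +5.5 kcal/mol at B3LYP-D3(BJ)/def2-SVP and +3.0 kcal/mol at ωB97M-V/def2-TZVP and so changes by 2.5 kcal/mol.

For 177 counted pairs from 120 reactions of the class, one reaction energy shifts by 3.1 kcal/mol and a pair's difference by 0.7 kcal/mol (median sizes); in eight pairs out of ten the difference changes by 1.6 kcal/mol at most; of 114 pairs with a lower member at B3LYP-D3(BJ)/def2-SVP, that member is still the lower at ωB97M-V/def2-TZVP in 95, the other one in none, and the call is too close in 19; the pairs counted for the class include this pair.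

If a pair is a new one of this class, no correction is applied: the difference at B3LYP-D3(BJ)/def2-SVP is taken over at ωB97M-V/def2-TZVP, and eight times out of ten that misses by 1.6 kcal/mol or less; the lower member stays the lower in 95 of 114 pairs that can be ranked; single reaction energies are shifted at least twice as much, 3.1 kcal/mol against 0.7 kcal/mol in the median; whether either level is right in itself, these counts do not say.

This pair's own difference changes by 2.5 kcal/mol between the two settings, outside the rule's 1.6 kcal/mol; at B3LYP-D3(BJ)/def2-SVP as at ωB97M-V/def2-TZVP, the lower reaction energy belongs to the 4-(dimethylamino)phenyl member.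

How often such an estimate holds was counted on some computed cases of the class; for further cases it may hold less often.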